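`CC(C)[C:1](=[O:7])[CH:4]=[C:3]=[O:2].C[C:5]#[C:6]C`

The alpha-oxoketene carries an isopropyl group on the carbonyl carbon C1, which is bonded to the carbonyl oxygen O7 and to C4. C4 bears one hydrogen and is double-bonded to the ketene carbon C3, which holds O2. The alkyne carbons C5 and C6 each carry one methyl group. The reaction as drawn is `CC(C)[C:1](=[O:7])[CH:4]=[C:3]=[O:2].C[C:5]#[C:6]C>>CC(C)[c:1]1[o:7][c:5](C)[c:6](C)[c:3](=[O:2])[cH:4]1`. As drawn, from left to right, this step is a [4+2] cycloaddition of an alpha-oxoketene with an alkyne to a 4H-pyran-4-one. The bond O7-C5 forms, and the bond C3-C6 forms. The drawn product has a six-membered ring containing one oxygen.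

The forecaster reasoned that the alpha-oxoketene was a very reactive partner. The isopropyl group on C1 was expected to do little. An internal alkyne with only methyl groups should be a less willing partner, and the forecaster expected it to react more sluggishly than an alkene in the mistaken belief that its in-plane pi bond would have to be reoriented, though an alkyne's pi system is cylindrically symmetric and needs no turning. From these points one would expect a barrier somewhat above that of an electron-rich alkene. The forecaster reasoned that two pi bonds would be exchanged for two sigma bonds. It expected a strongly negative reaction energy, and it thought the new ring would add stabilization.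

Energies are given in electronic energy at ωB97M-V/def2-TZVP//B3LYP-D3(BJ)/def2-SVP in the gas phase, unless something else is named, and a barrier is counted from the complex of the two partners. The calculation arrives at a barrier in electronic energy above the complex of the two partners at ωB97M-V/def2-TZVP//B3LYP-D3(BJ)/def2-SVP in the gas phase that comes to 26.2 kcal/mol. The blind forecast of 21.0 kcal/mol for the barrier in electronic energy above the complex of the two partners at ωB97M-V/def2-TZVP//B3LYP-D3(BJ)/def2-SVP in the gas phase lies 5.2 kcal/mol under the calculated value.

Turning to the level of theory, on the geometries optimised at B3LYP-D3(BJ)/def2-SVP, the saddle point's and those of the minima on both sides, the barrier in electronic energy above the complex of the two partners in the gas phase comes to 20.2 kcal/mol at B3LYP-D3(BJ)/def2-SVP, 26.8 kcal/mol at M06-2X/6-311+G(d,p), 24.8 kcal/mol at M06-2X/6-31G(d), 26.3 kcal/mol at ωB97X-D/6-311+G(d,p) and 26.2 kcal/mol at ωB97M-V/def2-TZVP. Against the level that produced the geometries, going from B3LYP-D3(BJ)/def2-SVP to M06-2X/6-311+G(d,p)//B3LYP-D3(BJ)/def2-SVP, in electronic energy in the gas phase, raises the barrier, counted from the complex of the two partners, by 6.6 kcal/mol. In the same comparison, going from B3LYP-D3(BJ)/def2-SVP to M06-2X/6-31G(d)//B3LYP-D3(BJ)/def2-SVP, in electronic energy in the gas phase, raises the barrier, counted from the complex of the two partners, by 4.6 kcal/mol. Likewise, going from B3LYP-D3(BJ)/def2-SVP to ωB97X-D/6-311+G(d,p)//B3LYP-D3(BJ)/def2-SVP, in electronic energy in the gas phase, raises the barrier, counted from the complex of the two partners, by 6.1 kcal/mol.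

Solvent comes last. Going from the gas phase to a conductor-like polarizable continuum model of acetonitrile at B3LYP-D3(BJ)/def2-SVP, in electronic energy, moves the barrier, counted from the complex of the two partners, by 0.7 kcal/mol, which counts as about the same, and going from the gas phase to the SMD (solvation model based on density) continuum model of acetonitrile at B3LYP-D3(BJ)/def2-SVP, in electronic energy, moves the barrier, counted from the complex of the two partners, by 0.8 kcal/mol, which counts as about the same. Going from the gas phase to a conductor-like polarizable continuum model of toluene at B3LYP-D3(BJ)/def2-SVP, in electronic energy, moves the barrier, counted from the complex of the two partners, by 0.3 kcal/mol, which counts as about the same, and going from the gas phase to the SMD (solvation model based on density) continuum model of toluene at B3LYP-D3(BJ)/def2-SVP, in electronic energy, moves the barrier, counted from the complex of the two partners, by 0.2 kcal/mol, which counts as about the same.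

The step ends with a reaction energy in electronic energy between the minima at the two ends of the path at ωB97M-V/def2-TZVP//B3LYP-D3(BJ)/def2-SVP in the gas phase that comes to -51.4 kcal/mol. The path also carries a reaction energy in electronic energy between the minima at the two ends of the path at B3LYP-D3(BJ)/def2-SVP in the gas phase that comes to -54.9 kcal/mol. The blind forecast of -62.0 kcal/mol for the reaction energy in electronic energy between the minima at the two ends of the path at ωB97M-V/def2-TZVP//B3LYP-D3(BJ)/def2-SVP in the gas phase lies 10.6 kcal/mol under the calculated value.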